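In `Fc1ccccc1[C:6]#[N+:3][N-:8][CH:2]=[CH2:5]>>Fc1ccccc1[C:6]1=[N:3][N:8]=[CH:2][CH2:5]1` the labels mark what has to change. One bond has to be made, C6-C5, and it joins the carbon that carries the fluorophenyl group to the methylene end of the vinyl group. No link between labelled atoms has to be broken outright. Around the new bond, the connections are redrawn. C2-C5 drops to a single bond. N8-C2 rises to a double bond. C6-N3 is drawn triple on the left and double on the right. The left side carries formal charges, plus on N3 and minus on N8, and the right side carries none. The product as drawn holds a five-membered ring with two adjacent nitrogens, and C5 is now a methylene group between C2 and C6. The fluorophenyl group is drawn alike on both sides.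

The step drawn here, read from left to right, is a 1,5-electrocyclisation of an N-vinyl nitrile imine.

Three questions are open for this one saddle point. How high is its barrier? How far does that figure move when the energy is taken at another level on the same geometries? Where does the step end?

For the discussion of this case, what follows is electronic energy at ωB97M-V/def2-TZVP on geometries from B3LYP-D3(BJ)/def2-SVP in the gas phase wherever nothing else is named, with each barrier counted from the reactant at its lowest located minimum. The calculation returns a barrier in electronic energy above the reactant at its lowest located minimum at ωB97M-V/def2-TZVP//B3LYP-D3(BJ)/def2-SVP in the gas phase that comes to 14.4 kcal/mol.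

That figure is one of several for the same saddle point, whose geometry stays as it stands while the method of the energy changes. On the geometries optimised at B3LYP-D3(BJ)/def2-SVP, the saddle point's and those of the minima on both sides, the barrier in electronic energy above the reactant at its lowest located minimum in the gas phase comes to 19.0 kcal/mol at B3LYP-D3(BJ)/def2-SVP, 17.5 kcal/mol at B3LYP-D3(BJ)/def2-TZVP, 16.2 kcal/mol at ωB97X-D/6-311+G(d,p), 17.2 kcal/mol at ωB97X-D/def2-TZVP and 14.4 kcal/mol at ωB97M-V/def2-TZVP.

Three of these figures can also be read as shifts against the level of the geometry itself. In the first comparison, going from B3LYP-D3(BJ)/def2-SVP to B3LYP-D3(BJ)/def2-TZVP//B3LYP-D3(BJ)/def2-SVP, in electronic energy in the gas phase, lowers the barrier, counted from the reactant at its lowest located minimum, by 1.5 kcal/mol. In the second, going from B3LYP-D3(BJ)/def2-SVP to ωB97X-D/6-311+G(d,p)//B3LYP-D3(BJ)/def2-SVP, in electronic energy in the gas phase, lowers the barrier, counted from the reactant at its lowest located minimum, by 2.8 kcal/mol. In the third, going from B3LYP-D3(BJ)/def2-SVP to ωB97X-D/def2-TZVP//B3LYP-D3(BJ)/def2-SVP, in electronic energy in the gas phase, lowers the barrier, counted from the reactant at its lowest located minimum, by 1.8 kcal/mol.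

That leaves the far end of the path, the ring as drawn on the right.

The step shows a -38.7 kcal/mol reaction energy in electronic energy between the minima at the two ends of the path at B3LYP-D3(BJ)/def2-SVP in the gas phase.

The step shows a -50.9 kcal/mol reaction energy in electronic energy between the minima at the two ends of the path at ωB97M-V/def2-TZVP//B3LYP-D3(BJ)/def2-SVP in the gas phase.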